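`[BH3-:6][NH3+:8].C[C@@H](Br)[CH:1]=[O:3]>>[BH2:6][NH2:8].C[C@@H](Br)[CH2:1][OH:3]`

`[BH3-:6][NH3+:8].C[C@H](c1ccc(Br)cc1)[CH:1]=[O:3]>>[BH2:6][NH2:8].C[C@H](c1ccc(Br)cc1)[CH2:1][OH:3]`

The two reactions shown share their class: either one, taken from left to right as drawn, is a transfer of two hydrogens from an amine borane to a carbonyl group.

One group separates these two reactions: the bromo member has a bromine atom where the 4-bromophenyl member has a 4-bromophenyl ring. Everything else on the drawing is common to both, so I read the two together. On the left-hand side of each stand two molecules. One is the amine borane, with boron B6 joined to nitrogen N8 and a formal charge on each of these atoms. The other is an aldehyde, with its C1-O3 double bond. On the right-hand side stand two molecules again: an uncharged boron-nitrogen compound with two hydrogens on B6 and two on N8, and a primary alcohol. The right-hand side has two bonds that the left-hand side lacks, C1-H6 and O3-H8. Two bonds are gone, B6-H6 and N8-H8. C1-O3 drops to a single bond. The changed group sits on the carbon next to C1, on both sides of each reaction, so it stands next to an atom whose bonds change. In the 4-bromophenyl member, the bromine atom is further off, on the ring carbon opposite the point of attachment.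

A reaction energy is, for both members, the difference between the separate, relaxed molecules of the two sides, left-hand side subtracted from right-hand side; the same structures, optimised at B3LYP-D3(BJ)/def2-SVP, are used for both kinds of energy, and the harmonic frequencies come from that level; reaction energies are ranked with their signs, the more negative being the lower, and not ranked at 1.0 kcal/mol or less apart; only the kind of energy changes; level and medium stay B3LYP-D3(BJ)/def2-SVP and the gas phase; the conditions behind a free energy are an ideal gas at 1 atm for each molecule, and 298.15 K. In electronic energy the bromo member shows a reaction energy of -25.2 kcal/mol, the 4-bromophenyl member one of -22.6 kcal/mol; the two differ by 2.6 kcal/mol, with the bromo member the lower. The bromo member's reaction energy in free energy amounts to -23.0 kcal/mol, the 4-bromophenyl member's to -20.2 kcal/mol: a difference of 2.8 kcal/mol, and the bromo member lies lower. Subtracting the bromo member's reaction energy from the 4-bromophenyl member's gives the energy of a formal exchange: the 4-bromophenyl member's reaction forwards, the bromo member's backwards. Between electronic energy and free energy the shifts in reaction energy are +2.2 kcal/mol for the bromo member, +2.4 kcal/mol for the 4-bromophenyl member; the difference was +2.6 kcal/mol and becomes +2.8 kcal/mol: a change of 0.2 kcal/mol. Within the class (271 counted pairs from 249 reactions), the median sizes are 2.0 kcal/mol for the shift of a reaction energy and 0.4 kcal/mol for the change of a difference; in eight pairs out of ten the change stays at 0.8 kcal/mol or less; ranking is possible in electronic energy for 198 pairs: in free energy the ranking comes out the same in 184, opposite in none, too close to call in 14; that count includes this pair. Looking ahead to the next pair of this class, no correction is applied: the difference in electronic energy is taken over in free energy, and eight times out of ten that misses by 0.8 kcal/mol or less; of the 198 ranked pairs the ranking survives in 184; one reaction energy alone shifts by 2.0 kcal/mol in the median, at least double the 0.4 kcal/mol of a difference; what is measured is the change of the kind of energy, not the error of the harmonic treatment. The rule, applied to this pair, misses by 0.2 kcal/mol, within the 0.8 kcal/mol allowed; in electronic energy as in free energy, the lower reaction energy belongs to the bromo member.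

How often such an estimate holds was counted on some computed cases of the class; for further cases it may hold less often.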